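`[BH3-:5][NH3+:1].COC[C:4](c1ccoc1)=[O:6]>>[BH2:5][NH2:1].COC[C@H:4](c1ccoc1)[OH:6]`

`[BH3-:5][NH3+:1].COC[C:4](c1ccc(F)cc1)=[O:6]>>[BH2:5][NH2:1].COC[C@@H:4](c1ccc(F)cc1)[OH:6]`

The two reactions shown share their class: either one, taken from left to right as drawn, is a transfer of two hydrogens from an amine borane to a carbonyl group.

Both reactions begin with the same amine borane, in which B5 is bonded to N1, H5 stands on B5 and H1 on N1, with a positive formal charge on N1 and a negative one on B5. Both end with the same neutral boron-nitrogen molecule, which has two hydrogens on B5 and two on N1. The second molecule on the left-hand side is in each case a ketone: C4 carries O6 through a double bond, a methoxymethyl group and a ring group. On the right-hand side this molecule is a secondary alcohol. The right-hand side has two bonds that the left-hand side lacks, H1-O6 and H5-C4, and two are gone, H1-N1 and B5-H5. C4-O6 drops to a single bond. The one group changed is the ring group. The 3-furyl member has a five-membered furan ring, whose oxygen is separated by one ring carbon from the carbon bound to C4. The 4-fluorophenyl member has a six-membered carbon ring with fluorine para to that bond. On both sides of each reaction, this group stands directly on C4, an atom whose bonds change.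

The four numbers rest on the structures optimised in the gas phase; a difference of 1.0 kcal/mol or less is too close to call; above that, the lower reaction energy is the more negative or less positive one; neither the kind of energy nor the level changes: each number is an electronic reaction energy at B3LYP-D3(BJ)/def2-SVP; one definition serves both members: right-hand side less left-hand side, taken between the separate, relaxed molecules of the two sides. In the gas phase the 3-furyl member shows a reaction energy of -16.3 kcal/mol, the 4-fluorophenyl member one of -17.6 kcal/mol: a difference of 1.3 kcal/mol, and the 4-fluorophenyl member lies lower. Taken in a conductor-like polarizable continuum model of toluene, the reaction energy is -10.3 kcal/mol in the 3-furyl member's case and -11.9 kcal/mol in the 4-fluorophenyl member's: a difference of 1.6 kcal/mol, and the 4-fluorophenyl member lies lower. Subtracting the 3-furyl member's reaction energy from the 4-fluorophenyl member's gives the energy of a formal exchange: the 4-fluorophenyl member's reaction forwards, the 3-furyl member's backwards. Between the gas phase and the conductor-like model of toluene the shifts in reaction energy are +6.0 kcal/mol for the 3-furyl member, +5.7 kcal/mol for the 4-fluorophenyl member; that takes the difference from -1.3 kcal/mol to -1.6 kcal/mol: a change of 0.3 kcal/mol. From 249 reactions of this class 271 pairs were formed and counted: this change of medium shifts a reaction energy by 5.8 kcal/mol and the difference within a pair by 0.4 kcal/mol, median sizes; in eight pairs out of ten the difference changes by at most 0.7 kcal/mol; ranking is possible in the gas phase for 198 pairs: in the conductor-like model of toluene the ranking comes out the same in 190, opposite in none, too close to call in 8; this pair was itself counted. Given a further pair from this class, carry the difference in the gas phase over unchanged; eight times out of ten the difference in the conductor-like model of toluene lies within 0.7 kcal/mol of that; in 190 of the 198 ranked pairs the lower member stays the same; one reaction energy alone shifts by 5.8 kcal/mol in the median, at least double the 0.4 kcal/mol of a difference; what is measured is the change of medium, not the error of the continuum model. In this pair the difference changes by 0.3 kcal/mol, within the rule's 0.7 kcal/mol; in the gas phase as in the conductor-like model of toluene, the lower reaction energy belongs to the 4-fluorophenyl member.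

How often such an estimate holds was counted on some computed cases of the class; for further cases it may hold less often.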